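`C[C@@:9]1(c2c(F)c(F)c(F)c(F)c2F)[CH:6]=[CH:4][O:8]1`

You asked: when the group on C9 of this oxygen ring is swapped, how high is the climb to the transition state, and what else changes from one member to the next?

Let us begin at that one position. In every member C9 bears a methyl group, and its other group is tried four ways: pentafluorophenyl, 4-fluorophenyl, 4-nitrophenyl and methoxycarbonyl. As drawn, the reactants are `C[C@@:9]1(c2c(F)c(F)c(F)c(F)c2F)[CH:6]=[CH:4][O:8]1`, `C[C@]1(c2ccc(F)cc2)C=CO1`, `C[C@@]1(c2ccc([N+](=O)[O-])cc2)C=CO1` and `COC(=O)[C@]1(C)C=CO1`.

Now for what all four share. Each reactant holds a four-membered ring of one oxygen and three carbons. O8 is bonded to both C4 and C9, and C4 and C6 carry a double bond inside the ring. Written out for the pentafluorophenyl member, the whole change is `C[C@@:9]1(c2c(F)c(F)c(F)c(F)c2F)[CH:6]=[CH:4][O:8]1>>C/[C:9](c1c(F)c(F)c(F)c(F)c1F)=[CH:6]/[CH:4]=[O:8]`. The other members go the same way, each with its own group on C9. Read the two sides against each other. O8-C9 breaks, and the ring is gone. O8-C4 rises to a double bond, C6-C9 rises to a double bond, and C4-C6 drops to a single bond. The product is an open chain with a carbon-oxygen double bond at one end and a carbon-carbon double bond next to it.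

What differs sits directly on C9, one end of the breaking bond O8-C9. Three members form one group as drawn: each attaches a six-membered carbon ring to C9 through a ring carbon. Within that group, the pentafluorophenyl ring bears fluorine on all five remaining positions, while the 4-fluorophenyl ring bears one fluorine and the 4-nitrophenyl ring one nitro group, each at the position opposite the attachment to C9. The methoxycarbonyl member stands apart: the atom on C9 is a carbonyl carbon that also carries a methoxy oxygen, and this group brings no second ring.

Three questions lie open. How high is the barrier for each member? Does the reaction energy go along with it? And what does the breaking bond look like at the transition state?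

One convention comes in here: unless something else is named, an energy here is an electronic energy at ωB97M-V/def2-TZVP on geometries from B3LYP-D3(BJ)/def2-SVP in the gas phase, and a barrier is counted from the reactant at its lowest located minimum. Set the two fluorine-bearing rings side by side: the barrier in electronic energy above the reactant at its lowest located minimum at ωB97M-V/def2-TZVP//B3LYP-D3(BJ)/def2-SVP in the gas phase for the pentafluorophenyl member, 28.4 kcal/mol, is higher than that for the 4-fluorophenyl member, 25.8 kcal/mol. The other pair is the nitro ring and the methoxycarbonyl group, and there the barrier in electronic energy above the reactant at its lowest located minimum at ωB97M-V/def2-TZVP//B3LYP-D3(BJ)/def2-SVP in the gas phase for the 4-nitrophenyl member, 26.9 kcal/mol, and that for the methoxycarbonyl member, 26.0 kcal/mol, are about the same. Between them lies a range of 2.6 kcal/mol between the lowest and the highest value of the barrier in electronic energy above the reactant at its lowest located minimum at ωB97M-V/def2-TZVP//B3LYP-D3(BJ)/def2-SVP in the gas phase in the series.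

Now take the energy of the whole change, from closed ring to open chain, in the order in which the groups were introduced. The calculation assigns a reaction energy of -24.7 kcal/mol in electronic energy between the separate, relaxed molecules of the two sides at ωB97M-V/def2-TZVP//B3LYP-D3(BJ)/def2-SVP in the gas phase for the pentafluorophenyl member. Next stands a reaction energy of -24.2 kcal/mol in electronic energy between the separate, relaxed molecules of the two sides at ωB97M-V/def2-TZVP//B3LYP-D3(BJ)/def2-SVP in the gas phase for the 4-fluorophenyl member. Then comes a reaction energy of -23.0 kcal/mol in electronic energy between the separate, relaxed molecules of the two sides at ωB97M-V/def2-TZVP//B3LYP-D3(BJ)/def2-SVP in the gas phase for the 4-nitrophenyl member. The fourth value is a reaction energy of -23.6 kcal/mol in electronic energy between the separate, relaxed molecules of the two sides at ωB97M-V/def2-TZVP//B3LYP-D3(BJ)/def2-SVP in the gas phase for the methoxycarbonyl member. Does the reaction energy go along with the barrier here?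

Among the four members, in two of the three pairs that differ in both, the lower barrier in electronic energy above the reactant at its lowest located minimum at ωB97M-V/def2-TZVP//B3LYP-D3(BJ)/def2-SVP in the gas phase goes with the higher reaction energy between the separate, relaxed molecules of the two sides, in the other one with the lower: the two do not go one way together; in one further pair the barrier differs though the reaction energy does not.

Now the breaking bond at the transition state. The optimised structures have O8-C9 measuring 2.05 Å at the transition state of the pentafluorophenyl member and O8-C9 measuring 2.09 Å at the transition state of the 4-fluorophenyl member. The remaining two have O8-C9 measuring 2.06 Å at the transition state of the 4-nitrophenyl member and O8-C9 measuring 2.01 Å at the transition state of the methoxycarbonyl member.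

A second view of this bond comes from its bond order, and the bond orders are of Wiberg's kind, in the IAO basis, at B3LYP-D3(BJ)/def2-SVP. How much of the change from ring bond to no bond has happened at the top of the climb? O8-C9 has made 54% of its change in bond order at the transition state of the pentafluorophenyl member, and O8-C9 has made 61% of its change in bond order at the transition state of the 4-fluorophenyl member. O8-C9 has made 57% of its change in bond order at the transition state of the 4-nitrophenyl member, and O8-C9 has made 52% of its change in bond order at the transition state of the methoxycarbonyl member.

Where, then, does each transition state stand on the path from reactant to product? The transition state of the pentafluorophenyl member is central, and the transition state of the 4-nitrophenyl member is central. The transition state of the methoxycarbonyl member is central, and the transition state of the 4-fluorophenyl member is late.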